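Question: for the step `O=[S@:5]1[CH2:7][C:6](c2ccccc2Cl)=[CH:3][CH2:2][O:4]1>>O=[S:5]=[O:4].Clc1ccccc1[C:6](=[CH2:7])[CH:3]=[CH2:2]`, how high is the barrier, how long are the two breaking bonds at the transition state, and where along the path does that transition state stand?

The forecaster pictured the six-membered ring opening in a single event, with C2-O4 and C7-S5 breaking in the same step. As drawn, from left to right, this step is a retro-hetero-Diels-Alder loss of sulfur dioxide from a sultine to a diene.

The drawing gives the starting point. Going round the ring, the atoms are S5, O4, C2, C3, C6 and C7. S5 carries a further oxygen by a double bond, C6 carries the chlorophenyl ring, and C6 and C3 share the double bond of the ring. On the product side, C7-S5 and C2-O4 are gone. C6-C3 drops to a single bond, C7-C6 and C3-C2 each rise to a double bond, and O4-S5 rises to a double bond as well. The two products are sulfur dioxide and a diene that bears the chlorophenyl ring on C6.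

The forecaster argued that both breaking bonds joined carbon to a heteroatom and were already weak. It reasoned that the release of a very stable small molecule and the gain of a conjugated diene should give a large driving force. The forecaster thought the chlorophenyl ring would add further conjugation. The ortho chlorine should twist that ring, and this should keep its help small. The forecaster concluded that the barrier should stay below that of a comparable all-carbon ring opening.

On the two bonds, the forecaster expected them to break out of step. It reasoned that the carbon-sulfur bond was the longer and softer one, and that sulfur could accommodate the developing charge. The forecaster concluded that C7-S5 should be stretched further than C2-O4 at the transition state.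

On the position of the transition state, the forecaster thought a strongly exothermic step should lean toward the reactant side. It judged that the bonds would already be extended by then, and it concluded that the transition state should be central.

Now to the calculation. Throughout, energies are given in electronic energy at ωB97M-V/def2-TZVP//B3LYP-D3(BJ)/def2-SVP in the gas phase, unless something else is named, and a barrier is counted from the reactant at its lowest located minimum. The path has a single stage. At the transition state the reacting atoms form a ring of six atoms, and the path is exo. The saddle point carries a single imaginary frequency of 377i cm-1.

The energy comes next. Overall, the calculation gives a reaction energy of 10.2 kcal/mol in electronic energy between the separate, relaxed molecules of the two sides at ωB97M-V/def2-TZVP//B3LYP-D3(BJ)/def2-SVP in the gas phase. The step is uphill in electronic energy, so the forecaster's guess of a strongly exothermic step with a large driving force does not hold at this level. The climb to the transition state comes out as a 26.6 kcal/mol barrier in electronic energy above the reactant at its lowest located minimum at ωB97M-V/def2-TZVP//B3LYP-D3(BJ)/def2-SVP in the gas phase. The blind forecast of 25.0 kcal/mol for the barrier in electronic energy above the reactant at its lowest located minimum at ωB97M-V/def2-TZVP//B3LYP-D3(BJ)/def2-SVP in the gas phase lies 1.6 kcal/mol under the calculated value and counts as a hit.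

The geometry of the two breaking bonds is the next question. For the carbon-sulfur bond, the optimised structures have a C7-S5 distance of 1.89 Å at the reactant end of the path and a C7-S5 distance of 2.28 Å at the transition state. The forecast of 2.45 Å for C7-S5 is 0.17 Å longer than the calculated value. For the carbon-oxygen bond, the same structures have a C2-O4 distance of 1.45 Å at the reactant end of the path and a C2-O4 distance of 2.01 Å at the transition state. The forecast of 2.05 Å for C2-O4 is 0.04 Å longer than the calculated value and counts as a hit.

Lengths alone leave open how far each bond has changed, and bond orders speak to that. Here the bond orders are of Wiberg's kind, in the IAO basis and the charges are IAO charges, at B3LYP-D3(BJ)/def2-SVP. The bond order of C7-S5 at the transition state, 0.41, and that of C2-O4, 0.37, are about the same. Along the carbon chain the computed structure has a C7-C6 bond order of 1.37 at the transition state, a C3-C2 bond order of 1.45 and a C6-C3 bond order of 1.38. The sulfur-oxygen link of the ring has an O4-S5 bond order of 1.13. The motion across the saddle point adds one more view: of the stretching of the two breaking bonds in the imaginary mode, C2-O4 makes up 75%.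

As for the progress of each breaking bond, C7-S5 has made 51% of its change in bond order at the transition state, and C2-O4 has made 60% of its change in bond order. C2-O4 is ahead on this measure and has also lengthened more, so the forecaster's guess that C7-S5 would be stretched further does not hold. On average the two breaking bonds stand at 56% of their change in bond order; the two bonds show a synchronicity of 0.92 at the transition state. On where the saddle point stands along the path, the blind forecast that the transition state would be central holds: this is a central transition state.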